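Notes on this one, from `C/[N:5]=[C:8](\C1CC1)[N-:2][N+:6]#[C:9]c1cccc(Cl)c1>>C[n:5]1[c:8](C2CC2)[n:2][n:6][c:9]1-c1cccc(Cl)c1`: the bond to make is C9-N5, and no link between two atoms breaks outright. As drawn, from left to right, this step is a ring closure of an N-imidoyl nitrile imine to a 4H-1,2,4-triazole.

Reactant, read along the chain: a methyl group on N5, N5 double-bonded to C8, C8 carrying a cyclopropyl group and singly bonded to N2, N2 singly bonded to N6, and N6 triple-bonded to C9. C9 carries a phenyl ring with a chlorine meta to the point of attachment. Formal charges as drawn: minus on N2, plus on N6. The atoms that have to meet, N5 and C9, are the two ends of the five-atom stretch N5, C8, N2, N6, C9, with the imine nitrogen at one end and the nitrile imine carbon at the other.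

Now the bookkeeping, using a Kekulé drawing of the product. C9-N5 forms and closes a five-membered ring. C8-N5 drops to a single bond. N2-C8 rises to a double bond. C9-N6 goes from triple to double. N5 now bears the methyl group and ring bonds to C8 and C9, and C9 now bears the chlorophenyl group and ring bonds to N5 and N6. The product carries no formal charges.

In this class one molecule passes through the saddle point; level, geometries and harmonic frequencies: B3LYP-D3(BJ)/def2-SVP, gas phase; both barriers count from the reactant at its lowest located minimum. Zero-point energy is what a molecule's vibrations keep at absolute zero; a barrier takes in its change from starting point to saddle point. In electronic energy the barrier is 4.1 kcal/mol, with zero-point energy 3.7 kcal/mol: this step's correction comes to -0.4 kcal/mol. Four in five of 65 counted steps of the class show a correction from -0.6 kcal/mol to -0.4 kcal/mol, median -0.5 kcal/mol; this step's correction lies at the upper end of that range. Once 0.5 kcal/mol was taken off, the electronic barrier came within the margin, 0.1 kcal/mol, of the barrier with zero-point energy in at least four of five counted steps; estimate a further step likewise. On this step the rule predicts 3.6 kcal/mol, the calculation finds 3.7 kcal/mol, 0.1 kcal/mol away, inside the margin.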